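Which bonds have to be made and broken in `CC(=O)[C@H:3]([CH2:2]c1ccccc1)[O:5][CH:7]=[O:1]>>CC(=O)/[CH:3]=[CH:2]/c1ccccc1.[O:5]=[CH:7][OH:1]`, and what barrier does this step have?

One bond forms and two break: H2-O1 forms, H2-C2 breaks and C3-O5 breaks. As drawn, from left to right, this step is an ester pyrolysis (syn elimination of an acid from a carboxylic or carbonic ester).

Let us go through the molecules slowly. The reactant `CC(=O)[C@H:3]([CH2:2]c1ccccc1)[O:5][CH:7]=[O:1]` is a formate ester. O5 joins C3 to C7, and C7 carries its own hydrogen and a double bond to O1. C3 is a stereocentre as drawn, and it bears four groups: a hydrogen, O5, an acetyl group and C2. C2 is a methylene carbon that links C3 to a phenyl ring, and H2 is one of its two hydrogens. The acetyl group and the phenyl ring hold none of the bonds that change.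

Now trace the chain that connects the two ends of the new bond: H2 to C2, C2 to C3, C3 to O5, O5 to C7, C7 to O1. H2-O1 closes that chain, and at the saddle point the reacting atoms form a ring of six atoms.

Three further bonds change their order. C2-C3 rises to a double bond. O5-C7 rises to a double bond. C7-O1 drops to a single bond.

The step gives two molecules. The enone `CC(=O)/[CH:3]=[CH:2]/c1ccccc1` has its new double bond between C2 and C3, drawn trans, with the phenyl ring on C2 and the acetyl group on C3. Formic acid, `[O:5]=[CH:7][OH:1]`, has O5 as its carbonyl oxygen and the former H2 on O1.

On geometries from B3LYP-D3(BJ)/def2-SVP throughout: electronic energies in the gas phase, with barriers from the reactant at its lowest located minimum. The barrier of this step: 45.3 kcal/mol at B3LYP-D3(BJ)/def2-SVP; 51.3 kcal/mol at ωB97M-V/def2-TZVP; the move, +6.0 kcal/mol. For that change the class's median is +4.6 kcal/mol over 151 steps computed alike; eight of ten lie between +3.5 kcal/mol and +6.4 kcal/mol; this step lies inside that span. The barrier at B3LYP-D3(BJ)/def2-SVP with the class's median added came within 1.8 kcal/mol of the barrier at ωB97M-V/def2-TZVP in eight of ten or more of these steps: allow for as much on a next step of the class. This step's own sum, 49.9 kcal/mol, misses its barrier at ωB97M-V/def2-TZVP by 1.4 kcal/mol: within the allowance; taken as it is, the barrier at B3LYP-D3(BJ)/def2-SVP misses that at ωB97M-V/def2-TZVP by 6.0 kcal/mol; this step is itself among the 151 steps counted.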